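Which groups sit at the reacting atoms of `Brc1ccc([S@:6](=[O:7])[S:2][CH:4]2CCCC2)cc1>>Brc1ccc([S:6][OH:7])cc1.C1CC[C:4](=[S:2])C1`? S6 has three neighbours as drawn: a phenyl ring with bromine para to the sulfur, the doubly bonded oxygen O7, and the sulfur S2. It is also drawn as a stereocentre. S2 has two neighbours, S6 and C4. C4 belongs to a saturated ring of five carbons, with two ring methylene groups beside it, and it bears S2 and one hydrogen, H4.

As drawn, from left to right, this step is a syn elimination of a thiosulfinate over five centres, giving a thiocarbonyl compound and a sulfenic acid.

Which bonds change between these named atoms? H4 is the atom that travels: the H4-C4 bond breaks and the H4-O7 bond forms. The S2-S6 bond breaks, and this separates the molecule into two fragments. C4-S2 rises to a double bond, and S6-O7 drops to a single bond.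

What do the reacting atoms make at the saddle point? In the calculation, C4, S2, S6, O7 and H4 form a ring of five atoms.

What does each product hold that is new? In `[OH:7][S:6]c1ccc(Br)cc1`, S6 bears the aryl ring and one singly bonded oxygen, and O7 is now a hydroxyl oxygen carrying the former H4. In `[S:2]=[C:4]1CCCC1`, C4 bears no hydrogen, and S2 is a terminal sulfur.

On geometries from B3LYP-D3(BJ)/def2-SVP throughout: electronic energies in the gas phase, with barriers from the reactant at its lowest located minimum.

+1.9 kcal/mol: by so much this step's barrier moves from B3LYP/def2-SVP, 14.4 kcal/mol, to B3LYP-D3(BJ)/def2-SVP, 16.3 kcal/mol.

Of its class 96 steps are computed alike: for them that move has a median of +0.7 kcal/mol, and eight of ten lie between +0.1 kcal/mol and +1.9 kcal/mol: this step lies at the upper edge of that span.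

A median move of +0.7 kcal/mol is less than the scatter around it: the allowance counts for more than the median; the B3LYP-D3(BJ)/def2-SVP barrier of a next step computed alike is estimated from its B3LYP/def2-SVP barrier by adding the class's median, and 1.2 kcal/mol is the allowance: eight of ten or more of the steps counted came within the allowance.

By themselves this step's two barriers differ by 1.9 kcal/mol; the class's median added gives a sum of 15.1 kcal/mol, 1.2 kcal/mol away: within the allowance.

None of the 96 steps counted is this step. Oxidised sulfur needs a larger basis than def2-SVP. This step's barrier is better taken from ωB97M-V/def2-TZVP, which on the same geometries gives 29.3 kcal/mol.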